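`[H]/[N:4]=[CH:6]/C(O)[C:7](N)([OH:5])[C:1](=C)O`

The bonds to make and break in this step run among C1, C6, C7, N4, O5 and H5: `[H]/[N:4]=[CH:6]/C(O)[C:7](N)([OH:5])[C:1](=C)O>>C=[C:1](O)[CH:6](C(O)[C:7](N)=[O:5])[NH2:4]`. What is called its class here: steps of two public data sets, computed anew, whose bonds form, break and change in order between the same elements and in the same pattern as this one's.

Notes on the reactant, for later. It is an open chain of five carbons with no charge and no ring drawn. Start at the imine end: C6 carries one hydrogen and a double bond to N4, and N4 carries one hydrogen of its own. Next along the chain comes a carbinol carbon with a hydroxyl group and a hydrogen; none of its bonds change in this step. That carbon is joined to C7, which has no hydrogen on it and carries an amino group, the hydroxyl group O5-H5 and C1. C1 is an enol carbon, bearing a hydroxyl group and a double bond to a terminal methylene carbon.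

Now the changes, all in the same step. C7-C1 breaks and C6-C1 forms, so the enol carbon moves from C7 to the imine carbon. O5-H5 breaks and N4-H5 forms, so H5 passes from oxygen to nitrogen. C7-O5 rises to a double bond and C6-N4 drops to a single bond. That makes two bonds formed, two broken and two changed in order. At the saddle point the reacting atoms form a ring of six atoms.

What is new in the product: C7 is now the carbon of a primary amide, still attached to the carbinol carbon, and C6 bears a primary amino group and the enol carbon.

Gas phase, electronic energies, barriers from the minimum at the reactant end of the path; the geometries come from B3LYP-D3(BJ)/def2-SVP.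

The barrier of this step: 52.9 kcal/mol at B3LYP/def2-SVP; 52.0 kcal/mol at B3LYP-D3(BJ)/def2-SVP; the move, -0.9 kcal/mol.

That move has a median of -0.7 kcal/mol in its class (31 steps computed alike) and runs from -1.4 kcal/mol to +0.1 kcal/mol in eight of ten: this step lies inside that span.

The barrier at B3LYP/def2-SVP with the class's median added came within 0.8 kcal/mol of the barrier at B3LYP-D3(BJ)/def2-SVP in eight of ten or more of these steps: allow for as much on a next step of the class.

For this step the sum is 52.2 kcal/mol and the barrier at B3LYP-D3(BJ)/def2-SVP 52.0 kcal/mol: 0.2 kcal/mol apart, within the allowance; with nothing added the two barriers lie 0.9 kcal/mol apart; this step is itself among the 31 steps counted.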